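Let us begin with what the forecaster could see: two drawn structures, the list of bonds that change, the level and the medium. It could see no number of the calculation, no distance and no energy. We put the step on the board: `[H]/N=[CH:6]\[C:7](=C)/[CH:5]=[N:8]/C>>[H]/N=[CH:6]\[N:8](C)[CH:5]=[C:7]=C`.

Now we read the left side. C7 is the hub: it carries a methylene end through a double bond, and it holds C5 and C6 through single bonds. C6 is double-bonded to a nitrogen that bears a hydrogen, and C5 is double-bonded to N8, which bears the methyl group. On the right side, N8 bears C6, C5 and the methyl group, while C5, C7 and the methylene carbon make up an allene. C6 keeps its double bond to its own nitrogen. So C6-N8 forms and C7-C6 breaks. C7-C5 rises to a double bond, and C5-N8 drops to a single bond.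

The forecaster pictured this as a shift of C6 from C7 across to N8. It reasoned that such a shift should be costly because the migrating carbon would have to be bonded in part to both ends at once. It reasoned that orbital overlap would be poor in that tight arrangement. The forecaster argued that the nitrogen lone pair of the migrating group should ease the bridging geometry somewhat. It reasoned that N8 would be a good acceptor for the migrating carbon, and that this would lower the cost compared with an all-carbon shift. The forecaster concluded that a figure for the barrier should come from weighing that cost against that relief. The forecaster assumed that C6-N8 would be somewhat the shorter of the two partial bonds. Both partial bonds would be of comparable extent, so the forecaster judged the transition state to be central.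

Now we turn to the calculation. The reacting atoms form a ring of four atoms at the transition state. The optimised saddle point carries a single imaginary frequency of 527i cm-1. Of the stretching of the two forming and breaking bonds in the imaginary mode, C7-C6 makes up 74%.

We take the breaking bond next, which has a C7-C6 distance of 1.49 Å at the reactant end of the path and a C7-C6 distance of 1.83 Å at the transition state. The forecast of 2.10 Å for C7-C6 was 0.27 Å too long.

The forming bond shows a C6-N8 distance of 1.56 Å. The forecast of 1.95 Å for C6-N8 was 0.39 Å too long. The path closes with a C6-N8 distance of 1.39 Å at the product end of the path.

Next we look at the bonding at the saddle point. Charges are IAO charges and bond orders are Wiberg bond orders in the IAO basis, at B3LYP-D3(BJ)/def2-SVP. The forming and breaking pair shows C6-N8 with a bond order of 0.77 at the transition state and C7-C6 with a bond order of 0.59. The remaining pair shows C7-C5 with a bond order of 1.31 and C5-N8 with a bond order of 1.50. C6-N8 has made 68% of its change in bond order, while C7-C6 has made 43% of its change in bond order. At the transition state, C7-C6 is less advanced than C6-N8. The two partial bonds differ more in extent than the forecaster expected. The two forming and breaking bonds have made 55% of their change in bond order on average at the transition state. The blind forecast that the transition state would be central holds: the transition state is central. Along the path the bonds change in one stage.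

The charges deserve a look beside their reactant values. The nitrogen terminus has N8 with a charge of -0.25 e at the reactant end of the path and N8 with a charge of -0.09 e at the transition state. For the migrating carbon we write C6 with a charge of 0.04 e at the reactant end of the path and C6 with a charge of 0.11 e at the transition state. The carbon it leaves has C7 with a charge of -0.03 e at the reactant end of the path and C7 with a charge of -0.10 e at the transition state.

That leaves the energy. What follows is electronic energy at M06-2X/def2-TZVP on geometries from B3LYP-D3(BJ)/def2-SVP in the gas phase wherever nothing else is named, with each barrier counted from the minimum at the reactant end of the path. The two ends of the path come first, with a reaction energy of 11.8 kcal/mol in electronic energy between the minima at the two ends of the path at M06-2X/def2-TZVP//B3LYP-D3(BJ)/def2-SVP in the gas phase. As computed, on the geometries optimised at B3LYP-D3(BJ)/def2-SVP, the saddle point's and those of the minima on both sides, the barrier in electronic energy above the minimum at the reactant end of the path in the gas phase comes to 63.0 kcal/mol at B3LYP-D3(BJ)/def2-SVP, 65.6 kcal/mol at ωB97M-V/def2-TZVP and 64.8 kcal/mol at M06-2X/def2-TZVP. The blind forecast of 42.0 kcal/mol for the barrier in electronic energy above the minimum at the reactant end of the path at M06-2X/def2-TZVP//B3LYP-D3(BJ)/def2-SVP in the gas phase was 22.8 kcal/mol too low.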